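`Fc1ccc[c:6]([CH-:2][O:5][CH2:4][CH:1]=[CH2:3])c1`

Start with what is drawn. C2 carries the formal negative charge and has two neighbours besides its hydrogen: the meta-fluorophenyl ring through C6, and the ether oxygen O5. O5 is joined to C4, a methylene, and C4 is joined to C1, which is double-bonded to the terminal methylene C3. The whole step: `Fc1ccc[c:6]([CH-:2][O:5][CH2:4][CH:1]=[CH2:3])c1>>Fc1ccc[c:6]([C@@H:2]([CH2:3][CH:1]=[CH2:4])[O-:5])c1`.

The step drawn here, read from left to right, is a [2,3]-Wittig rearrangement.

As drawn, C3-C2 forms and C4-O5 breaks. C3-C1 drops to a single bond and C1-C4 rises to a double bond. The product has its formal negative charge on O5.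

The forecaster reasoned that the aryl ring should spread the charge on C2 and weaken that carbon as a nucleophile. It expected this to push the barrier above that of the simplest allyl ether. The meta fluorine should add only a small inductive push in the same direction. The forecaster thought the unsubstituted alkene end would be open to attack by C2. The forecaster argued that a free anion with no counterion should rearrange readily.

The forecaster judged the new carbon-carbon bond to be about as strong as the lost carbon-oxygen bond. It expected the alkene to be merely relocated. It reasoned that moving the charge from carbon onto oxygen should bring a considerable stabilization, and that the step should run downhill.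

Convention for everything below: the level is ωB97M-V/def2-TZVP//B3LYP-D3(BJ)/def2-SVP in the gas phase, the energies are given in electronic energy and a barrier is counted from the reactant at its lowest located minimum, unless something else is named. The climb to the saddle point comes out as a barrier of 12.3 kcal/mol in electronic energy above the reactant at its lowest located minimum at ωB97M-V/def2-TZVP//B3LYP-D3(BJ)/def2-SVP in the gas phase. The blind forecast of 14.0 kcal/mol for the barrier in electronic energy above the reactant at its lowest located minimum at ωB97M-V/def2-TZVP//B3LYP-D3(BJ)/def2-SVP in the gas phase was 1.7 kcal/mol too high, which counts as a hit.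

Next, the kinds of energy. The first one beyond the bare value has a barrier of 11.4 kcal/mol in electronic energy with zero-point energy above the reactant at its lowest located minimum at ωB97M-V/def2-TZVP//B3LYP-D3(BJ)/def2-SVP in the gas phase. Then comes a barrier of 11.1 kcal/mol in enthalpy above the reactant at its lowest located minimum at ωB97M-V/def2-TZVP//B3LYP-D3(BJ)/def2-SVP in the gas phase. The harmonic treatment of the entropy brings a barrier of 12.0 kcal/mol in free energy (harmonic, 1 atm) above the reactant at its lowest located minimum at ωB97M-V/def2-TZVP//B3LYP-D3(BJ)/def2-SVP in the gas phase.

The treatment of low modes after Grimme places each vibration's entropy between that of a harmonic oscillator and that of a free rotor, the softer the vibration the closer to the rotor, while zero-point energy and enthalpy stay harmonic. With it the calculation has a barrier of 11.8 kcal/mol in free energy (low modes after Grimme, 1 atm) above the reactant at its lowest located minimum at ωB97M-V/def2-TZVP//B3LYP-D3(BJ)/def2-SVP in the gas phase. The other standard state gives a barrier of 12.0 kcal/mol in free energy (harmonic, 1 M) above the reactant at its lowest located minimum at ωB97M-V/def2-TZVP//B3LYP-D3(BJ)/def2-SVP in the gas phase and a barrier of 11.8 kcal/mol in free energy (low modes after Grimme, 1 M) above the reactant at its lowest located minimum at ωB97M-V/def2-TZVP//B3LYP-D3(BJ)/def2-SVP in the gas phase.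

Now the level of theory. Level after level on the same structures (the saddle point and the minima on both sides, from B3LYP-D3(BJ)/def2-SVP), the barrier in electronic energy above the reactant at its lowest located minimum in the gas phase reads 5.6 kcal/mol at B3LYP-D3(BJ)/def2-SVP, 4.8 kcal/mol at B3LYP-D3(BJ)/6-31G(d), 11.4 kcal/mol at M06-2X/6-31G(d), 11.8 kcal/mol at ωB97X-D/def2-SVP and 12.3 kcal/mol at ωB97M-V/def2-TZVP. Set against the geometry's own level, from B3LYP-D3(BJ)/def2-SVP to B3LYP-D3(BJ)/6-31G(d)//B3LYP-D3(BJ)/def2-SVP the barrier, counted from the reactant at its lowest located minimum, moves by 0.8 kcal/mol: the two values count as about the same; both barriers are in electronic energy in the gas phase. The second comparison starts from the same place: from B3LYP-D3(BJ)/def2-SVP to M06-2X/6-31G(d)//B3LYP-D3(BJ)/def2-SVP the barrier, counted from the reactant at its lowest located minimum, rises by 5.8 kcal/mol; both barriers are in electronic energy in the gas phase. In the third, from B3LYP-D3(BJ)/def2-SVP to ωB97X-D/def2-SVP//B3LYP-D3(BJ)/def2-SVP the barrier, counted from the reactant at its lowest located minimum, rises by 6.2 kcal/mol; both barriers are in electronic energy in the gas phase.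

Where does the step lead? The geometry's own level has a reaction energy of -18.8 kcal/mol in electronic energy between the minima at the two ends of the path at B3LYP-D3(BJ)/def2-SVP in the gas phase. The home level has a reaction energy of -23.4 kcal/mol in electronic energy between the minima at the two ends of the path at ωB97M-V/def2-TZVP//B3LYP-D3(BJ)/def2-SVP in the gas phase. The calculation also has a reaction energy of -24.3 kcal/mol in electronic energy between the reactant and the product, each at its lowest located minimum at ωB97M-V/def2-TZVP//B3LYP-D3(BJ)/def2-SVP in the gas phase. On the reaction energy, the blind forecast of -33.0 kcal/mol for the reaction energy in electronic energy between the reactant and the product, each at its lowest located minimum at ωB97M-V/def2-TZVP//B3LYP-D3(BJ)/def2-SVP in the gas phase was 8.7 kcal/mol too low.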